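Two bonds have to be made in `Cl[c:4]1o[cH:2][cH:1][cH:6]1.FC[CH:3]=[O:9]>>FC[C@@H:3]1[C@@H:2]2O[C@@:4](Cl)([CH:6]=[CH:1]2)[O:9]1`: C2-C3 and C4-O9. C3-O9 drops to a single bond. In the five-membered ring, C2-C1 drops to a single bond, C6-C4 drops to a single bond, and C1-C6 rises to a double bond. The chlorine stays on C4 and the fluoromethyl group stays on C3. The ring oxygen keeps its bonds to C2 and C4, so it ends as a bridge between these two carbons. The step drawn here, read from left to right, is a hetero-Diels-Alder reaction of a diene with a heterodienophile.

What does the saddle point between these two sides look like? At the transition state the reacting atoms C1, C2, C3, O9, C4 and C6 form a ring of six atoms, and the transition state is exo.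

Where do the energies of this step come from? Here the level is B3LYP-D3(BJ)/def2-SVP in the gas phase, energies are told in electronic energy and a barrier is measured from the separated molecules, save where something else is named. The saddle point and the minima on both sides were optimised at B3LYP-D3(BJ)/def2-SVP, and every other level named below is a single point on those geometries.

What does B3LYP-D3(BJ)/def2-TZVP do to the barrier, with the functional of the geometry's own level kept and the basis set changed? From B3LYP-D3(BJ)/def2-SVP to B3LYP-D3(BJ)/def2-TZVP//B3LYP-D3(BJ)/def2-SVP the barrier, counted from the separated molecules, rises by 4.0 kcal/mol; both barriers are in electronic energy in the gas phase.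

And what does ωB97M-V/def2-TZVP do, where functional and basis set both differ from those of the geometry's own level? From B3LYP-D3(BJ)/def2-SVP to ωB97M-V/def2-TZVP//B3LYP-D3(BJ)/def2-SVP the barrier, counted from the separated molecules, rises by 2.4 kcal/mol; both barriers are in electronic energy in the gas phase.

How high does the barrier stand at each level, once the levels are set side by side? A further level, B3LYP-D3(BJ)/6-31G(d), joins them here. On the geometries optimised at B3LYP-D3(BJ)/def2-SVP, the saddle point's and those of the minima on both sides, the barrier in electronic energy above the separated molecules in the gas phase comes to 17.7 kcal/mol at B3LYP-D3(BJ)/def2-SVP, 16.6 kcal/mol at B3LYP-D3(BJ)/6-31G(d), 21.7 kcal/mol at B3LYP-D3(BJ)/def2-TZVP and 20.1 kcal/mol at ωB97M-V/def2-TZVP.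

What remains is the energy of the whole step, from the two molecules on the left to the bridged product on the right. The step comes out with a reaction energy of -0.1 kcal/mol in electronic energy between the separate, relaxed molecules of the two sides at B3LYP-D3(BJ)/def2-SVP in the gas phase. Beside it stands a reaction energy of -2.2 kcal/mol in electronic energy between the separate, relaxed molecules of the two sides at B3LYP-D3(BJ)/6-31G(d)//B3LYP-D3(BJ)/def2-SVP in the gas phase. Next comes a reaction energy of 5.0 kcal/mol in electronic energy between the separate, relaxed molecules of the two sides at B3LYP-D3(BJ)/def2-TZVP//B3LYP-D3(BJ)/def2-SVP in the gas phase. The last level gives a reaction energy of -4.2 kcal/mol in electronic energy between the separate, relaxed molecules of the two sides at ωB97M-V/def2-TZVP//B3LYP-D3(BJ)/def2-SVP in the gas phase.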